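Which bonds have to be made and broken in the step `CCc1ccc([C:9]2=[CH:10][C:6](=[O:3])[C:1](=[O:7])[N:5]2C)cc1>>CCc1ccc(/[C:9]([CH:10]=[C:6]=[O:3])=[N:5]\C)cc1.[C-:1]#[O+:7]`, and what stands on each side of it?

The two bonds to break are N5-C1 and C1-C6, and no pair of atoms that stands apart in the reactant is joined in the products. As drawn, from left to right, this step is a loss of carbon monoxide from a pyrrole-2,3-dione to an imidoylketene.

The reactant `CCc1ccc([C:9]2=[CH:10][C:6](=[O:3])[C:1](=[O:7])[N:5]2C)cc1` is a five-membered ring of N5, C1, C6, C10 and C9. C1 carries O7 and C6 carries O3, each as a carbonyl oxygen, and C1 and C6 are neighbours in the ring. N5 bears a methyl group, C9 bears a para-ethylphenyl group, and C10 bears one hydrogen. C9 and C10 share the ring's carbon-carbon double bond.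

Loss of N5-C1 and C1-C6 takes C1 and O7 out of the ring, and what remains of the ring is an open chain. One product, `[C-:1]#[O+:7]`, is carbon monoxide, with a formal negative charge on C1 and a formal positive charge on O7. C1-O7 rises to a triple bond. The other product, `CCc1ccc(/[C:9]([CH:10]=[C:6]=[O:3])=[N:5]\C)cc1`, is the open-chain imidoylketene. In it, N5-C9 rises to a double bond and C10-C9 drops to a single bond. C6-C10 rises to a double bond. C10 now stands between C9 and C6, C6 has just two partners, C10 and O3, and N5 has just two, C9 and its methyl carbon.

The geometries come from B3LYP-D3(BJ)/def2-SVP and stay the same at both levels; each reaction energy is taken between the separate, relaxed molecules of the two sides; the energies are electronic, in the gas phase. The reaction energy of this step is 38.8 kcal/mol at B3LYP/def2-SVP, 42.2 kcal/mol at B3LYP-D3(BJ)/def2-SVP; that is a shift of +3.4 kcal/mol. Over 226 counted steps of this class, the same change of level shifts the reaction energy by +3.9 kcal/mol in the median, by +3.4 kcal/mol to +4.2 kcal/mol in eight of ten; this step is among those counted and lies at the lower end of that span. Given a further step of the class, the class's rule gives that step's reaction energy at B3LYP-D3(BJ)/def2-SVP as the one at B3LYP/def2-SVP plus 3.9 kcal/mol, with a margin of 0.5 kcal/mol, as far as that span reaches from the median; it is the shift's spread that the margin measures: how near either level comes to the true value is another matter. For this step the rule yields 38.8 kcal/mol plus 3.9 kcal/mol, that is 42.7 kcal/mol; the calculation at B3LYP-D3(BJ)/def2-SVP has 42.2 kcal/mol; the difference, 0.5 kcal/mol, is inside the margin. For steps of this kind the more reliable ωB97M-V/def2-TZVP puts the reaction energy about 11 kcal/mol lower than B3LYP-D3(BJ)/def2-SVP does, which would make it about +31 kcal/mol for this step.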